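`CO[C:6]1=[CH:9][C:8](=O)[C@@H:3]1CC#N>>CO/[C:6]([CH:9]=[C:8]=O)=[CH:3]/CC#N`

`CO[C:6]1=[CH:9][C:8](=O)[C@@H:3]1Cl>>CO/[C:6]([CH:9]=[C:8]=O)=[CH:3]/Cl`

As drawn, from left to right, either reaction is an electrocyclic ring opening of a cyclobutenone to a vinylketene.

One change between the two: C3 carries a cyanomethyl group in the cyanomethyl member and a chlorine atom in the chloro member. The rest of the two reactants is drawn alike. Each reactant is a cyclobutenone, a four-membered ring holding a ketone and a ring double bond. Atom by atom: C8 is the ketone carbon. C6 carries a methoxy group and is joined to C9 by the ring double bond. C3 is the saturated ring carbon, a stereocentre with one hydrogen, bound to both C8 and C6. The drawn change is the same in both members: C8-C3 breaks, and that opens the ring. No new bond forms between atoms that were apart. C8-C9 rises to a double bond, C6-C3 rises to a double bond, and C9-C6 drops to a single bond. Note the position of the changed group: directly on C3, an atom of the breaking bond, and it stays there. Each product is an open chain with a ketene end, C8 doubly bound to C9 and to its oxygen, and a methoxy-bearing alkene carbon, C6, next to C9.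

Which barrier is the lower is said only for gaps over 1.0 kcal/mol; the energies at both levels rest on the geometries optimised at B3LYP-D3(BJ)/def2-SVP; both members' barriers are counted from the reactant at its lowest located minimum; the barriers are told in electronic energy, in the gas phase.

The cyanomethyl member comes to a barrier of 27.2 kcal/mol at B3LYP-D3(BJ)/def2-SVP, the chloro member to one of 29.8 kcal/mol; between the two lies a gap of 2.6 kcal/mol, the cyanomethyl member being the lower.

At ωB97M-V/def2-TZVP one finds a barrier of 30.3 kcal/mol for the cyanomethyl member and of 32.8 kcal/mol for the chloro member, a gap of 2.5 kcal/mol with the cyanomethyl member as the lower.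

Between B3LYP-D3(BJ)/def2-SVP and ωB97M-V/def2-TZVP the two barriers move by +3.1 kcal/mol (the cyanomethyl member) and +3.0 kcal/mol (the chloro member); the gap, the chloro member's barrier less the cyanomethyl member's, goes from +2.6 kcal/mol to +2.5 kcal/mol: a move of 0.1 kcal/mol.

Taking the counted pairs of the class together, 350 pairs of 307 reactions, the same change of level moves a barrier by 3.1 kcal/mol in the median and a pair's gap by 0.5 kcal/mol, sizes without sign; eight of ten gaps move by 0.9 kcal/mol or less; the order that is called at B3LYP-D3(BJ)/def2-SVP, in 237 pairs, stands at ωB97M-V/def2-TZVP in 192, is turned round in none and is too close to call in 45; this pair is among those counted.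

Where a further pair of the class comes in, carry the gap over from B3LYP-D3(BJ)/def2-SVP to ωB97M-V/def2-TZVP unchanged and allow 0.9 kcal/mol, which covers eight cases of ten; a barrier by itself moves by 3.1 kcal/mol in the median, at least twice as far as a gap (0.5 kcal/mol); these numbers are on the change of level alone, not on how true either level is.

For this pair the gap's move is 0.1 kcal/mol: within the 0.9 kcal/mol of eight in ten; the pair's order holds: the cyanomethyl member has the lower barrier at B3LYP-D3(BJ)/def2-SVP and at ωB97M-V/def2-TZVP.

How often such an estimate holds was counted on some computed cases of the class; for further cases it may hold less often.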